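To the forecaster, the structures showed a formyl group changing oxygens while a small ring closes. The starting molecule is `O=[CH:3][O:1]N[CH:6]=[O:8]`, and the product is `O=[CH:3][O:8][C@@H:6]1N[O:1]1`. The drawings say which bonds are involved. C3-O1 breaks, which frees the formyl carbon from the oxygen next to nitrogen. C3-O8 forms, which hands that carbon to the oxygen of the other formyl unit. C6-O1 forms, and with it a ring of three atoms closes: C6, the nitrogen and O1. C6-O8, drawn double in the reactant, drops to a single bond.

How would these changes be shared out? The forecaster reasoned that O8 attacks C3, and that O1 should then turn to the neighbouring C6 as its old link to C3 gives way. It expected all of this to happen in one event.

Where would the transition state lie? The forecaster judged that the product should stand well above the reactant in energy, since the small ring with its nitrogen-oxygen link was thought to be costly and the amide stabilisation would be gone. The forecaster concluded that the transition state should therefore look like the product.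

What lengths would go with that? The forecaster expected the link from C3 to O8 to be the more advanced and the shorter of the two new ones. It reasoned that the link from C6 to O1 should be the longer one, because C6 would have to pyramidalise before the ring could finish.

How high would the barrier be? The forecaster thought that nothing beyond the closeness of the reacting ends would help the transition state, and that three bonds reorganising at once should make the climb costly. It guessed a barrier on those grounds.

Now the geometry of the saddle point. The reacting atoms C3, O1, C6 and O8 form a ring of four atoms there, and the calculation gives 1.65 Å for C6-O1 and 1.85 Å for C3-O8 and 1.78 Å for C3-O1 at the transition state. For scale, the calculation gives C3-O1 measuring 1.37 Å at the reactant end of the path. At the far side it gives C6-O1 measuring 1.36 Å at the product end of the path and C3-O8 measuring 1.35 Å.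

How far has each bond changed? A convention is needed for that: the charges are IAO charges and the bond orders are of Wiberg's kind, in the IAO basis, at B3LYP-D3(BJ)/def2-SVP. By this measure, C6-O1 has covered 54% of the way to its product bond order at the transition state, and C3-O1 has covered 55% of the way to its product bond order. For the other new bond, C3-O8 has covered 36% of the way to its product bond order. The forecast that C3-O8 would be the more advanced and the shorter of the two new bonds does not hold. For the fourth bond of the set the calculation gives a C6-O8 bond order of 1.36. Over the set, the three forming and breaking bonds have made 48% of their change in bond order on average. As for the course of the reaction, the path has a single stage.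

Do the charges on the reacting atoms shift? The calculation gives O1 with a charge of -0.24 e at the reactant end of the path and O1 with a charge of -0.30 e at the transition state. For the other oxygen it gives O8 with a charge of -0.42 e at the reactant end of the path and O8 with a charge of -0.47 e at the transition state.

What does the climb cost? A word on conventions: energies are given in electronic energy at ωB97M-V/def2-TZVP//B3LYP-D3(BJ)/def2-SVP in the gas phase, unless something else is named, and a barrier is counted from the minimum at the reactant end of the path. The calculation gives a 63.9 kcal/mol barrier in electronic energy above the minimum at the reactant end of the path at ωB97M-V/def2-TZVP//B3LYP-D3(BJ)/def2-SVP in the gas phase. Across the whole step it gives a reaction energy of 25.1 kcal/mol in electronic energy between the minima at the two ends of the path at ωB97M-V/def2-TZVP//B3LYP-D3(BJ)/def2-SVP in the gas phase. Other functionals were tried as well: on this one geometry the barrier in electronic energy above the minimum at the reactant end of the path in the gas phase comes to 67.5 kcal/mol at B3LYP-D3(BJ)/def2-SVP, 66.3 kcal/mol at M06-2X/def2-TZVP and 63.9 kcal/mol at ωB97M-V/def2-TZVP.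

The guesses can now be taken one at a time. On the ring-closing bond, the blind forecast of 1.95 Å for C6-O1 at the transition state came out 0.30 Å too long. On the bond that receives the formyl group, the forecast of 1.75 Å for C3-O8 came out 0.10 Å too short, which counts as a hit. On the place of the saddle point along the path, the blind forecast that the transition state would be late does not hold: the transition state is central. On the height of the climb, the blind forecast of 46.0 kcal/mol for the barrier in electronic energy above the minimum at the reactant end of the path at ωB97M-V/def2-TZVP//B3LYP-D3(BJ)/def2-SVP in the gas phase came out 17.9 kcal/mol too low.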